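Look at the bonds you have to make and break, and read them from this drawing: `[N-:7]=[N+:5]=[O:2].CN(C)C(=O)[C:9]1=[CH:3]CCCC1>>CN(C)C(=O)[C@@:9]12CCCC[C@@H:3]1[N:7]=[N:5][O:2]2`. As drawn, from left to right, this step is a 1,3-dipolar cycloaddition of nitrous oxide to an alkene. Which bonds are new on the product side? You find O2-C9 and N7-C3, two bonds that form. And what gives way? C9-C3 drops to a single bond, and O2-N5 drops to a single bond. Now take the molecules one by one. On the left you have nitrous oxide, a chain of three atoms with N7 at one end, N5 in the middle and O2 at the other end; as drawn, N7 bears the negative formal charge and N5 the positive one. Its partner is a cyclohexene, a six-membered ring of carbons whose double bond joins C9 and C3. What sits at those two carbons? C9 carries the dimethylamide group, attached through its carbonyl carbon, and C3 carries one hydrogen. On the right you have one molecule with two rings. A five-membered ring runs C9, O2, N5, N7, C3, and it shares the C9-C3 edge with the six-membered ring. N7 and N5 are joined by a double bond in that new ring, and neither bears a formal charge now. The drawing gives C9 and C3 a defined configuration each. The energies are electronic, in the gas phase; reaction energies are differences between the separate, relaxed molecules of the two sides; one set of geometries, optimised at B3LYP-D3(BJ)/def2-SVP, serves both levels. The reaction energy of this step is -7.6 kcal/mol at B3LYP-D3(BJ)/def2-SVP, -1.8 kcal/mol at B3LYP-D3(BJ)/def2-TZVP, a shift of +5.8 kcal/mol. For this class (284 counted steps), the median shift is +4.0 kcal/mol, with eight of ten between +3.4 kcal/mol and +4.7 kcal/mol; not among those counted, this step lies over that span. As to a further step of the class, the reaction energy at B3LYP-D3(BJ)/def2-TZVP is estimated as the one at B3LYP-D3(BJ)/def2-SVP plus 4.0 kcal/mol, allowing 0.7 kcal/mol (how far that span reaches from its median); that margin is on the change of level alone. On this step: -7.6 kcal/mol plus 4.0 kcal/mol gives -3.6 kcal/mol; at B3LYP-D3(BJ)/def2-TZVP the calculation gives -1.8 kcal/mol; the two values lie 1.8 kcal/mol apart, outside the margin; the rule aside, 5.8 kcal/mol separates the value at B3LYP-D3(BJ)/def2-SVP from the value at B3LYP-D3(BJ)/def2-TZVP. B3LYP-D3(BJ)/def2-TZVP puts this step's reaction energy too high: on the same geometries ωB97M-V/def2-TZVP gives -11.3 kcal/mol.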